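The question: for the step `c12ccccc2nc(n1C(C)C)/[CH:6]=[CH:2]/C(/C=C/c1n(c2c(cccc2)n1)C(C)C)=O.[cH:3]1[cH:7]o[cH:4][cH:1]1>>c12c(n(c([C@H:6]3[C@H:2](C(=O)/C=C/c4nc5ccccc5n4C(C)C)[C@@H:4]4O[C@H:7]3[CH:3]=[CH:1]4)n1)C(C)C)cccc2`, how high is the barrier, and how long are C6-C7 and C2-C4 in the transition structure?

The forecaster thought that the furan should act as the diene and one carbon-carbon double bond of the substrate as the dienophile. In kind, the step is a Diels-Alder reaction. In the substrate C2 carries the carbonyl carbon and C6 carries a benzimidazole ring; in the furan C7 and C4 are the two carbons bonded to oxygen. In the product C6-C7 and C2-C4 are new bonds, and the oxygen bridges C7 and C4. C6-C2, C7-C3 and C1-C4 each drop to a single bond, and C3-C1 becomes double.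

The forecaster reasoned that the furan would be a poor diene, since the reaction should cost it its ring stabilisation. It thought that the ketone should activate the dienophile, and that the benzimidazole carbon on C6 should do so more weakly. It expected some cost from the isopropyl-bearing ring near C6. It reasoned that the large ring groups could gain contact with the furan, and that this attraction should bring the electronic barrier down noticeably.

The forecaster pictured a concerted but unequal approach of the two partners. It reasoned that the ketone would polarise the alkene and make C6 the main electrophilic site, with C7 donating toward it. It expected C6-C7 to be the more advanced bond and C2-C4 the longer one. The forecaster judged that the benzimidazole would partly counter this polarisation by stabilising charge at C6, and that its size would hinder C6. It concluded that the difference between the two bonds should be moderate.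

Now the calculation. Energies are gas-phase electronic energy, measured from the isolated molecules. Behind both geometries and energies stands the neural network potential OrbMol v2. The potential mimics ωB97M-V with def2-TZVPD. Energies and geometries both include a correction from a small network trained on similar steps at the potential's target DFT level. For the step as drawn, the computation finds a barrier that comes to 16.8 kcal/mol. The blind guess of 15.0 kcal/mol for the barrier turned out 1.8 kcal/mol too low. Across the whole step, the computed balance is a reaction energy that comes to -12.0 kcal/mol between the separate, relaxed molecules of both sides. The barrier belongs to one starting conformer.

Next comes the structure of the saddle point. GFN2-xTB provided charges and Wiberg bond orders. The two new bonds show a C6-C7 bond order of 0.39 at the saddle point and a C2-C4 bond order of 0.31. The alkene and the furan ring show a C6-C2 bond order of 1.38 and a C7-C3 bond order of 1.28. Beside these stand a C3-C1 bond order of 1.56 and a C1-C4 bond order of 1.31. The furan has given up electron density at the saddle point, and the substrate has taken up electron density at the saddle point.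

For the lengths, C6-C7 has C6-C7 of length 1.57 Å at the end of the path and a C6-C7 distance of 2.05 Å at the saddle. The guess of 2.10 Å for C6-C7 was 0.05 Å too long. The partner bond has a C2-C4 distance of 1.57 Å at the product end of the path and a C2-C4 distance of 2.18 Å in the transition state. The guess of 2.40 Å for C2-C4 proved 0.22 Å too long. The carbonyl group on the alkene lies away from the diene (exo), and the other approach is not told here.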